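The chain `C[NH:4][C:1](=O)C[NH:8][CH:9]=O` carries two amide groups. C1 is a carbonyl carbon bonded to N4, and N4 bears a methyl group and a hydrogen. A methylene group links C1 to N8, and N8 bears the formyl carbon C9.

What has to change to reach `O=[C:1]1C[NH:8]1` and `C[NH:4][CH:9]=O`? The bond N4-C1 breaks and the bond N8-C9 breaks. In their place N8-C1 forms, which makes a three-membered ring out of C1, the methylene carbon and N8, and N4-C9 forms, which hands the formyl group over to the methylamino nitrogen. The two nitrogen atoms exchange their carbonyl partners in one step.

What shape does the saddle point take? The four reacting atoms C1, N4, C9 and N8 form a ring of four atoms there.

Where do the geometries come from, and how are the energies counted? For everything below, the level is B3LYP-D3(BJ)/def2-SVP in the gas phase and the energies are given in electronic energy, unless something else is named; a barrier is counted from the minimum at the reactant end of the path. The saddle point and the minima on both sides were optimised at that level, and each other level is a single point on those geometries.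

How does the barrier move when the level is changed? Going to the first of the two other levels, set against B3LYP-D3(BJ)/def2-SVP, M06-2X/def2-TZVP//B3LYP-D3(BJ)/def2-SVP lowers the barrier, counted from the minimum at the reactant end of the path, by 1.7 kcal/mol, both in electronic energy in the gas phase.

And at the second one? Here, set against B3LYP-D3(BJ)/def2-SVP, ωB97M-V/def2-TZVP//B3LYP-D3(BJ)/def2-SVP moves the barrier, counted from the minimum at the reactant end of the path, by 1.0 kcal/mol, which counts as about the same, both in electronic energy in the gas phase.

How high is the barrier itself at each of the three levels? The calculation gives this answer for the exchange: with the saddle point and the minima on both sides kept as optimised at B3LYP-D3(BJ)/def2-SVP, the barrier in electronic energy above the minimum at the reactant end of the path in the gas phase comes to 83.9 kcal/mol at B3LYP-D3(BJ)/def2-SVP, 82.2 kcal/mol at M06-2X/def2-TZVP and 82.9 kcal/mol at ωB97M-V/def2-TZVP.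

What does the step cost between its two ends? At the geometry's own level the calculation gives a 48.9 kcal/mol reaction energy in electronic energy between the minima at the two ends of the path at B3LYP-D3(BJ)/def2-SVP in the gas phase. Next comes a 46.2 kcal/mol reaction energy in electronic energy between the minima at the two ends of the path at M06-2X/def2-TZVP//B3LYP-D3(BJ)/def2-SVP in the gas phase. The third value is a 47.3 kcal/mol reaction energy in electronic energy between the minima at the two ends of the path at ωB97M-V/def2-TZVP//B3LYP-D3(BJ)/def2-SVP in the gas phase.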